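On seeing the structures, the forecaster thought of a fragmentation in which a three-carbon unit is expelled as a cumulated ketene. The reactant is `C=[C:2]([C:9](=O)O)[C:8](=O)[C:3](=C)C`. In it C2 bears the carboxyl carbon C9 and the ketone carbon C8, and C8 in turn bears the isopropenyl carbon C3. The products are `C=[C:3](C)[C:9](=O)O` and `C=[C:2]=[C:8]=O`. Between the drawn structures C9-C3 forms, C9-C2 breaks and C8-C3 breaks. The reacting atoms C2, C8, C3 and C9 form a ring of four atoms at the transition state.

The forecaster reasoned that no lone pair and no hydrogen atom was at hand to mediate the exchange of carbon-carbon bonds. It reasoned that a four-centre arrangement would be unfavourable for the electron reorganisation. The forecaster judged that the products would lose sigma bonding and the conjugation of the dienone, and that the new pi bond would sit in a reactive cumulene. The barrier was therefore expected to be very high.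

On the geometry, the forecaster argued that C8-C3 should stretch readily, because C8 could take on acylium or ketene character with support from the carbonyl oxygen. The isopropenyl group would then act as a migrating vinyl group directed at C9. The forecaster mistakenly assumed that C9 could not accept a new bond without releasing C2, although a carboxyl carbon can do so by addition to its carbonyl group. It reasoned that C9-C2 should therefore be markedly elongated as well, though shorter than C8-C3. With both breaking bonds stretched and the cumulene largely made, the forecaster concluded that the transition state would be late.

The RGD1 data set reports no path followed from this saddle point at a DFT level; it assigned the saddle point to this reaction with a trained classifier. The saddle point and the energies are the set's: electronic energies at B3LYP-D3/TZVP in the gas phase, each side as the set optimised it, each molecule on its own. Ours, at B3LYP-D3(BJ)/def2-SVP on the set's geometries, are the bond orders (Wiberg, IAO basis) and the IAO charges.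

The bond between the acyl carbon and the isopropenyl carbon is taken up at the outset of the geometric comparison. The optimised saddle point has C8-C3 measuring 2.25 Å at the transition state, and the forecast of 2.15 Å for C8-C3 was 0.10 Å too short, which counts as a hit. Its electronic counterpart is a bond order of 0.23 for C8-C3.

The bond between the carboxyl carbon and the cumulene carbon is the second breaking bond. In the same structure one finds C9-C2 measuring 1.54 Å. For this distance, the forecast of 1.95 Å for C9-C2 was 0.41 Å too long. Set beside the other breaking bond, the bond order of C8-C3 at the transition state, 0.23, is smaller than that of C9-C2, 0.84.

The forming bond completes the ring. The calculation places C9-C3 measuring 1.84 Å at the transition state, with a bond order of 0.55 for C9-C3. The bond inside the departing cumulene unit shows a bond order of 1.18 for C8-C2.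

How far has each bond come at the saddle point? Expressed as shares, C8-C3 stands at 76% of its change in bond order, C9-C3 stands at 55% of its change in bond order, and C9-C2 stands at 15% of its change in bond order. Over the whole set, on average the three forming and breaking bonds stand at 49% of their change in bond order. Regarding the position of the saddle point between the two sides, the blind forecast that the transition state would be late does not hold: the transition state is central.

The energies remain. The fragmentation into the two products comes with a reaction energy of 38.4 kcal/mol. The back reaction, in which the two products recombine, meets a 44.4 kcal/mol reverse barrier above the separate products. In the forward direction the calculation finds a barrier above the reactant that comes to 82.8 kcal/mol; the blind forecast of 105.0 kcal/mol for the barrier was 22.2 kcal/mol too high.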